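`C[C:3]([CH:1]=[CH2:4])=[CH2:7].C1CC[C:6](=[S:2])C1>>C[C:3]1=[CH:1][CH2:4][S:2][C:6]2(CCCC2)[CH2:7]1`

`O=C[C:3]([CH:1]=[CH2:4])=[CH2:7].C1CC[C:6](=[S:2])C1>>O=C[C:3]1=[CH:1][CH2:4][S:2][C:6]2(CCCC2)[CH2:7]1`

Read from left to right, both reactions drawn here are of one class: each is a hetero-Diels-Alder reaction of a diene with a thiocarbonyl compound.

Both reactions share the same thiocarbonyl partner, cyclopentanethione, a five-membered carbon ring in which C6 carries a double bond to S2. Both also share a four-carbon diene chain, C7, C3, C1, C4, with its double bonds at C7-C3 and C1-C4. In the methyl member the diene is isoprene; in the formyl member it is butadiene bearing a formyl group. Two bonds form in each reaction: C7-C6 joins the diene end C7 to the thiocarbonyl carbon, and C4-S2 joins the other diene end to sulfur. No bond breaks outright. C6-S2, C7-C3 and C1-C4 each drop to a single bond, and C3-C1 rises to a double bond. The one group that differs stands on C3: a methyl group in the methyl member, a formyl group in the formyl member. C3 is an inner diene carbon that takes no new partner; it stands next to C7, an atom of the new C7-C6 bond. Each product is a six-membered ring of C3, C1, C4, S2, C6 and C7, with the group on C3, and C6 is a spiro centre shared with the cyclopentane ring.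

Every barrier below is an electronic energy at B3LYP-D3(BJ)/def2-SVP; gaps of 1.0 kcal/mol or less are left uncalled; the two barriers have the same kind of zero: the separated molecules; one set of geometries, from the gas phase, serves both media.

The barriers in the gas phase are 9.9 kcal/mol for the methyl member and 7.2 kcal/mol for the formyl member, a gap of 2.7 kcal/mol with the formyl member as the lower.

In a conductor-like polarizable continuum model of acetonitrile the calculation gives 10.4 kcal/mol for the methyl member and 8.5 kcal/mol for the formyl member; the formyl member's is the lower by 1.9 kcal/mol.

Between the gas phase and the conductor-like model of acetonitrile the two barriers move by +0.5 kcal/mol (the methyl member) and +1.3 kcal/mol (the formyl member): the gap (the formyl member's barrier less the methyl member's) goes from -2.7 kcal/mol to -1.9 kcal/mol and so moves by 0.8 kcal/mol.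

With 80 pairs of 107 reactions of this class counted, a gap moves by 0.4 kcal/mol in the median where a barrier moves by 0.8 kcal/mol (sizes alone), and by 0.7 kcal/mol or less in eight pairs of ten; 57 of the pairs have a gap that is called in the gas phase: in the conductor-like model of acetonitrile the order is kept in 55 of these, turned round in none and too close to call in 2; this pair is one of those counted.

When a further pair of the class is taken up, the gap in the conductor-like model of acetonitrile is estimated as the gap in the gas phase, plus or minus 0.7 kcal/mol in eight cases of ten; a single barrier is another matter: its median move, 0.8 kcal/mol, is at least twice the gap's, 0.4 kcal/mol; none of these numbers says how accurate the continuum model is.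

This pair's own move of the gap, 0.8 kcal/mol, lies beyond the 0.7 kcal/mol that covers eight cases of ten; and the order stands: the lower barrier is the formyl member's in the gas phase and in the conductor-like model of acetonitrile.

How often such an estimate holds was counted on some computed cases of the class; for further cases it may hold less often.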